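In `COC(=O)c1cccc[c:3]1[O:4][C:2](C)=[S:5]>>COC(=O)c1cccc[c:3]1[S:5][C:2](C)=[O:4]`, the bond to be made is C3-S5 and the bond to be broken is C3-O4. The step drawn here, read from left to right, is a 1,3 shift of an aryl group from oxygen to sulfur in O-aryl thiono compounds.

What is the molecule on the left? It is a benzene ring with two substituents, a methyl ester group on one ring carbon and the oxygen O4 on C3. O4 is singly bonded to C2, and C2 carries a methyl group and a double bond to the sulfur S5, which makes the substituent a thionoester.

What is the molecule on the right? Here C3 carries the sulfur S5, which is singly bonded to C2. C2 carries a methyl group and a double bond to O4. This molecule is a thioester.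

What happens between C2 and its two heteroatoms? O4-C2 rises to a double bond. C2-S5 drops to a single bond.

What sits at the reacting carbons? C3 bears no hydrogen, and its ring neighbour is the carbon with the methyl ester group. C2 also bears no hydrogen.

One set of geometries, optimised at B3LYP-D3(BJ)/def2-SVP, serves both levels; the energies are electronic, in the gas phase; each reaction energy is taken between the reactant and the product, each at its lowest located minimum.

The reaction energy of this step is -9.0 kcal/mol at B3LYP-D3(BJ)/def2-SVP, -10.5 kcal/mol at ωB97M-V/def2-TZVP, a shift of -1.5 kcal/mol.

For this class (253 counted steps), the median shift is -1.4 kcal/mol, with eight of ten between -1.9 kcal/mol and -1.0 kcal/mol; this step, one of those counted, lies inside that span.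

For a further step of this class, the estimate of the reaction energy at ωB97M-V/def2-TZVP is the value at B3LYP-D3(BJ)/def2-SVP less 1.4 kcal/mol, usually to within 0.5 kcal/mol, as far as that span reaches from the median; what the margin covers is the shift's spread among the counted steps, not the error of either level.

For this step the rule yields -9.0 kcal/mol less 1.4 kcal/mol, that is -10.4 kcal/mol; at ωB97M-V/def2-TZVP the calculation gives -10.5 kcal/mol, a gap of 0.1 kcal/mol, inside the margin; the rule aside, 1.5 kcal/mol separates the value at B3LYP-D3(BJ)/def2-SVP from the value at ωB97M-V/def2-TZVP.

How often such an estimate holds was counted on some computed cases of the class; for further cases it may hold less often.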